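Student: Where along the path does `O=Cc1cnc[nH]1` give up its five-membered ring, and how high is the climb to `[H]/N=C/N1C=C1C=O`?

Start with what the drawings show. With labels the reactant is `O=C[c:5]1[cH:1][n:6][cH:9][nH:2]1`. The ring has five atoms. C5 carries the formyl group and is bonded to C1 and to N2, the nitrogen that bears a hydrogen. N6 sits between C1 and C9, and C9 links N6 to N2. In the product, `[H]/[N:2]=[CH:9]/[N:6]1[CH:1]=[C:5]1C=O`, the atoms C5, C1 and N6 make up a ring of three, still with the formyl group on C5, while C9 and N2 hang on N6 as a chain outside the ring. Two bonds are redrawn: C5-N2 breaks and C5-N6 forms. The reacting atoms form a ring of four at the transition state.

What would one expect from the structures alone? The forecaster reasoned that the reactant gives up a stabilised five-membered ring for a three-membered ring with a double bond inside it. It reasoned that the formyl group could ease the cleavage somewhat, but that this should not make up for what the ring gives up, so the climb was expected to be very costly. The forecaster judged that the product should lie high, so the transition state should look like the product. The forecaster argued that C5 could not reach N6 while still held in the five-membered ring, so the cleavage should come first. It pictured the closure as a separate second stage that would come on the way down behind the single saddle point.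

Now walk the path. Two conventions are needed for that: energies are given in electronic energy at B3LYP-D3(BJ)/def2-SVP in the gas phase, unless something else is named, and a barrier is counted from the minimum at the reactant end of the path. Also, the bond orders are of Wiberg's kind, in the IAO basis and the charges are IAO charges.

Look at the two bonds on C5 near the reactant end: at 2% of the stretch of the path in which the bonds change the electronic energy at B3LYP-D3(BJ)/def2-SVP in the gas phase is 29.2 kcal/mol above the minimum at the reactant end of the path, with C5-N6 at 2.29 Å (bond order 0.06), C5-N2 at 1.57 Å (1.05).

The next thing to watch is where the top of the path lies, and the calculation finds that the transition state comes at 79% of the stretch of the path in which the bonds change. The calculation gives a 114.9 kcal/mol barrier in electronic energy above the minimum at the reactant end of the path at B3LYP-D3(BJ)/def2-SVP in the gas phase. Beside it stands a 117.5 kcal/mol barrier in electronic energy above the minimum at the reactant end of the path at ωB97M-V/def2-TZVP//B3LYP-D3(BJ)/def2-SVP in the gas phase. On the height, the blind forecast of 85.0 kcal/mol for the barrier in electronic energy above the minimum at the reactant end of the path at B3LYP-D3(BJ)/def2-SVP in the gas phase came out 29.9 kcal/mol too low.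

On the place of the saddle point, the blind forecast that the transition state would be late holds: judged by how far the bond changes have come, the transition state is late.

Then comes the question of how the two bonds share the path. At the saddle point the calculation finds that C5-N2 is further along than C5-N6 at the transition state. On the sequence, the blind forecast that C5-N2 would change before C5-N6 along the path holds: along the path C5-N6 lags behind C5-N2. On the shape of the path, the forecast that the path would run in two stages does not hold: the path has a single stage.

Finally, look at the same two bonds on C5 close to the product end: at 97% of the stretch of the path in which the bonds change the electronic energy at B3LYP-D3(BJ)/def2-SVP in the gas phase is 110.2 kcal/mol above the minimum at the reactant end of the path, with C5-N6 at 1.73 Å (bond order 0.80), C5-N2 at 2.62 Å (0.05).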